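A: Start with what is drawn. The reactant is `C[O:5][CH:8](O)[CH:1](N)[C:6]#N`. C8 carries a hydroxyl group, a hydrogen and the methoxy oxygen O5. Its neighbour C1 carries an amino group, a hydrogen and the cyano carbon C6.

B: And the products?

A: `N/[CH:1]=[CH:8]/O` and `C[O:5][C:6]#N`. The methoxy oxygen ends up on the cyano carbon. O5-C6 forms, C1-C6 breaks, C8-O5 breaks, and C8-C1 rises to a double bond. The reacting atoms O5, C8, C1 and C6 form a ring of four atoms at the transition state.

B: What would one expect from the structures alone?

A: The forecaster reasoned that the hydroxyl lone pair on C8 would support that carbon as the methoxy oxygen departs. It reasoned that loosening the oxygen from C8 should therefore come ahead of its bonding to the cyano carbon. The forecaster thought that the carbon-carbon cleavage would trail in a separate phase, so that the path should run in two stages through a single transition state.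

B: And the height and the place of the top?

A: The forecaster argued that a four-membered cyclic arrangement should be costly. It expected a transition state roughly midway, since heavy-atom bonds break and the products should not be strongly stabilised against the reactant.

B: Then walk the path. Conventions, please.

A: For everything that comes now, the level is B3LYP-D3(BJ)/def2-SVP in the gas phase and the energies are given in electronic energy, unless something else is named; a barrier is counted from the minimum at the reactant end of the path. Also, the bond orders are of Wiberg's kind, in the IAO basis and the charges are IAO charges.

B: Take a point on the way up and look at the two bonds of O5 and at the bond from C1 to the cyano carbon.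

A: 26% into the stretch of the path in which the bonds change, the electronic energy at B3LYP-D3(BJ)/def2-SVP in the gas phase stands at 57.9 kcal/mol above the minimum at the reactant end of the path; O5-C6 is 1.76 Å long (bond order 0.34), C1-C6 is 1.50 Å long (0.95), C8-O5 is 1.73 Å long (0.66).

B: Where does the top lie?

A: In the calculation, the transition state comes at 45% of the stretch of the path in which the bonds change. On its position: the blind forecast that the transition state would be central holds: judged by how far the bond changes have come, the transition state is central.

B: How high is it?

A: The calculation gives a barrier of 68.6 kcal/mol in electronic energy above the minimum at the reactant end of the path at B3LYP-D3(BJ)/def2-SVP in the gas phase. A single-point refinement on the same geometry gives a barrier of 73.5 kcal/mol in electronic energy above the minimum at the reactant end of the path at ωB97M-V/def2-TZVP//B3LYP-D3(BJ)/def2-SVP in the gas phase.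

B: And against the blind number?

A: On the barrier: the blind forecast of 48.0 kcal/mol for the barrier in electronic energy above the minimum at the reactant end of the path at B3LYP-D3(BJ)/def2-SVP in the gas phase came out 20.6 kcal/mol too low.

B: Now go past the top. What do the same three bonds look like on the way down to the products?

A: 76% into the stretch of the path in which the bonds change, the electronic energy at B3LYP-D3(BJ)/def2-SVP in the gas phase stands at 59.0 kcal/mol above the minimum at the reactant end of the path; O5-C6 is 1.35 Å long (bond order 1.01), C1-C6 is 1.86 Å long (0.45), C8-O5 is 2.39 Å long (0.05).

B: So what is the sequence? Begin with the two bonds of the migrating oxygen.

A: On those two: the blind forecast that C8-O5 would change before O5-C6 along the path does not hold: along the path C8-O5 and O5-C6 change together.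

B: Can that be pinned to places on the path?

A: Yes: C8-O5 reaches half of its change at 37% of the stretch of the path in which the bonds change, and O5-C6 reaches half of its change at 40% of that stretch.

B: And the carbon-carbon bond?

A: C1-C6 reaches half of its change at 72% of that stretch. As for its place in the sequence, along the path O5-C6 changes before C1-C6, and along the path C8-O5 changes before C1-C6.

B: Does that make separate phases of the path?

A: On the shape of the path: the blind forecast that the path would run in two stages does not hold: the path runs in one stage.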